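Put this reaction on the board and read it with me: `[H]/N=[CH:2]/[N:1]=[C:4](N)N>>N=[C:2]=[N:1][CH:4](N)N`. The forecaster thought of a shift of one hydrogen across a single bridging atom the moment it saw these structures. What can you read off the drawing yourself? H2 stands on C2, C4 carries two amino groups, and N1 links the two carbons. C2-H2 breaks and C4-H2 forms. C2-N1 rises to a double bond, and C4-N1 drops to a single bond.

Now follow the forecaster's reasoning. The forecaster pictured the transition state as a four-membered ring of C2, N1, C4 and H2. It reasoned that the hydrogen would have to sit roughly midway between the two carbons, with poor overlap to both at once. It argued that no lone pair or pi system would be placed to assist the transfer. The forecaster judged that the two amino groups on C4 would give no help either, because their donation into the double bond to N1 would be lost once C4 became saturated. What would all that cost? The forecaster concluded that the shift would be intrinsically costly, in the range of unassisted shifts of this kind. And which way would the energy go? It reasoned that a cumulated unit plus a saturated carbon would be a poor exchange for the conjugated reactant, and that the step would be clearly uphill. It inferred that an uphill step through a tight ring would put the transition state late, on the product side. It expected the breaking C2-H2 to be stretched past its normal length, and it expected the forming C4-H2 to be a little longer than that.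

Now turn to the calculation. You need one convention before any energy: unless something else is named, an energy here is an electronic energy at B3LYP-D3(BJ)/def2-SVP in the gas phase, and a barrier is counted from the minimum at the reactant end of the path. How do the two ends of the path compare? The calculation gives a 14.6 kcal/mol reaction energy in electronic energy between the minima at the two ends of the path at B3LYP-D3(BJ)/def2-SVP in the gas phase. And how high is the summit? For this hydrogen shift you get a barrier of 67.1 kcal/mol in electronic energy above the minimum at the reactant end of the path at B3LYP-D3(BJ)/def2-SVP in the gas phase. The blind forecast of 64.0 kcal/mol for the barrier in electronic energy above the minimum at the reactant end of the path at B3LYP-D3(BJ)/def2-SVP in the gas phase was 3.1 kcal/mol too low.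

What kind of path is this? The path runs in one stage, and the transition state carries a single imaginary frequency of 1252i cm-1. Take the bond that breaks. You start from C2-H2 measuring 1.12 Å at the reactant end of the path, and the optimised structure has C2-H2 measuring 1.56 Å at the transition state. The forecast of 1.40 Å for C2-H2 was 0.16 Å too short. Now take the bond that forms. Here you have C4-H2 measuring 1.11 Å at the product end of the path, and the saddle structure shows C4-H2 measuring 1.55 Å at the transition state. The forecast of 1.42 Å for C4-H2 was 0.13 Å too short. Set the two side by side, and C4-H2 at the transition state, 1.55 Å, and C2-H2, 1.56 Å, are about the same. What does the motion over the saddle look like? Of the stretching of the two forming and breaking bonds in the imaginary mode, C4-H2 makes up 54%.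

Lengths are one measure, and electrons give you another. A word on terms: by bond order is meant the Wiberg bond order in the IAO basis, by charge the IAO charge. For the hydrogen in transit, the structure has C4-H2 with a bond order of 0.39 at the transition state and C2-H2 with a bond order of 0.34. In the skeleton you find C2-N1 with a bond order of 1.54 and C4-N1 with a bond order of 1.03. Now the charges, atom by atom. The travelling atom shows H2 with a charge of 0.05 e at the reactant end of the path and H2 with a charge of -0.14 e at the transition state. Its old carbon shows C2 with a charge of 0.13 e at the reactant end of the path and C2 with a charge of 0.29 e at the transition state. Its new carbon shows C4 with a charge of 0.37 e at the reactant end of the path and C4 with a charge of 0.39 e at the transition state.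

How far has each bond come? C4-H2 has made 43% of its change in bond order, and C2-H2 has made 62% of its change in bond order. On average the two forming and breaking bonds stand at 53% of their change in bond order, and the computed structure has a synchronicity of 0.81 at the transition state. On the position of the saddle along the path, the blind forecast that the transition state would be late does not hold: the transition state is central.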